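The forecaster thought at once of a ring closure of a triene. I take that thought up and follow it. The chain is `COC/[CH:4]=[CH:9]/[CH:5]=[CH:1]\[CH:8]=[CH2:6]`. The ring is `COC[C@@H:4]1[CH2:6][CH:8]=[CH:1][CH:5]=[CH:9]1`. C4 carries the methoxymethyl group, and C6 is the methylene end. The bond C6-C4 forms, and a six-membered ring is the result. C6-C8 drops to a single bond. C8-C1 rises to a double bond. C1-C5 drops to a single bond. C5-C9 rises to a double bond. C9-C4 drops to a single bond. That is the whole bookkeeping. I move on.

How high is the barrier? The forecaster reasoned that the two chain ends could approach each other once the chain is folded. It reasoned that the methoxymethyl group would turn outward during the closure, so that it should neither help nor hamper the closure. The forecaster judged the ether oxygen to be a spectator, and it expected no lowering of the barrier by donation from it. The forecaster concluded that the barrier should lie close to that of the unsubstituted triene, and it thought the alkyl-like group might take a small amount off.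

How long is the new bond at the top? The forecaster pictured a boat-like ring at the transition state. It expected the chain ends to be still apart compared with a finished single bond, yet it expected them inside contact distance.

Where on the path is the top? The forecaster reasoned that the release of energy should push the transition state toward the reactant side. It thought that the reorganisation needed to bring the ends near each other would push it back. The forecaster concluded that the position would be central.

Now I turn to the calculation. I start with geometry. At the saddle point I find C6-C4 at 2.28 Å at the transition state. On this distance, the forecast of 2.15 Å for C6-C4 is 0.13 Å shorter than the calculated value and counts as a hit. In the closed ring the same pair of atoms stands as C6-C4 at 1.55 Å at the product end of the path.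

Next I need an energy, and a convention goes with it: unless something else is named, an energy here is an electronic energy at M06-2X/def2-TZVP on geometries from B3LYP-D3(BJ)/def2-SVP in the gas phase, and a barrier is counted from the minimum at the reactant end of the path. The closure of the ring costs a 21.1 kcal/mol barrier in electronic energy above the minimum at the reactant end of the path at M06-2X/def2-TZVP//B3LYP-D3(BJ)/def2-SVP in the gas phase. The blind forecast of 29.0 kcal/mol for the barrier in electronic energy above the minimum at the reactant end of the path at M06-2X/def2-TZVP//B3LYP-D3(BJ)/def2-SVP in the gas phase lies 7.9 kcal/mol over the calculated value. Across the whole step I note a reaction energy in electronic energy between the minima at the two ends of the path at M06-2X/def2-TZVP//B3LYP-D3(BJ)/def2-SVP in the gas phase that comes to -22.0 kcal/mol. As for the form of the path, the path has a single stage.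

What do the bonds look like at the top? A word on the measure: the bond orders are of Wiberg's kind, in the IAO basis and the charges are IAO charges, at B3LYP-D3(BJ)/def2-SVP. The new bond appears as C6-C4 with a bond order of 0.41 at the transition state. The three bonds drawn double in the chain appear as C6-C8 with a bond order of 1.48, C1-C5 with a bond order of 1.42 and C9-C4 with a bond order of 1.44. The two bonds drawn double in the ring appear as C8-C1 with a bond order of 1.43 and C5-C9 with a bond order of 1.44. Counted as progress, C6-C4 has covered 40% of the way to its product bond order. Regarding the place of the saddle point on the path, the blind forecast that the transition state would be central holds: the transition state is central.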